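Let us put the step on the board and read it slowly: `C/[N:6]=[CH:3]/[C:1]([N+](=O)[O-])=[CH:4]\[O:2][C:9](C)=O>>C[N:6](/[CH:3]=[C:1](/[N+](=O)[O-])[CH:4]=[O:2])[C:9](C)=O`. The forecaster thought that the lone pair on N6 would attack the acetyl carbon C9 as the O2-C9 bond stretched. As drawn, from left to right, this step is a 1,5-shift of an acyl group from oxygen to nitrogen.

We stay with the drawing for a moment and walk along the chain. N6 carries a methyl group and is double-bonded to C3. C3 is joined to C1, and C1 carries the nitro group and is double-bonded to C4. C4 holds O2, and O2 holds the acetyl carbon C9. Going across the arrow, N6-C9 forms and O2-C9 breaks. Along the chain, as drawn, N6-C3 drops to a single bond, C3-C1 rises to a double bond, C1-C4 drops to a single bond and C4-O2 rises to a double bond.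

The forecaster reasoned that the nitro group on C1 would make N6 a weaker nucleophile and would raise the barrier somewhat. It reasoned that the same nitro group and the emerging aldehyde would support the negative charge gathering on O2. The forecaster judged C9 to be a reasonably electrophilic ester carbon. The forecaster argued that the orientational cost of bringing N6 up to C9 would be small. It guessed a figure for the barrier and a length for each of N6-C9 and O2-C9. The forecaster expected a central transition state with bond formation and bond cleavage about equally advanced.

Now we leave the drawing and turn to the calculation. Energies are given in electronic energy at B3LYP-D3(BJ)/def2-TZVP//B3LYP-D3(BJ)/def2-SVP in the gas phase, unless something else is named, and a barrier is counted from the reactant at its lowest located minimum. We begin with the two ends of the step, where the calculation gives a -12.8 kcal/mol reaction energy in electronic energy between the separate, relaxed molecules of the two sides at B3LYP-D3(BJ)/def2-TZVP//B3LYP-D3(BJ)/def2-SVP in the gas phase. Now the climb between them. The barrier in electronic energy above the reactant at its lowest located minimum in the gas phase, always with the saddle point and the minima on both sides as optimised at B3LYP-D3(BJ)/def2-SVP, comes to 5.0 kcal/mol at B3LYP-D3(BJ)/def2-SVP, 5.2 kcal/mol at B3LYP-D3(BJ)/6-31G(d), 8.7 kcal/mol at M06-2X/def2-TZVP, 4.7 kcal/mol at PBE0-D3(BJ)/def2-TZVP and 5.3 kcal/mol at B3LYP-D3(BJ)/def2-TZVP. The blind forecast of 27.0 kcal/mol for the barrier in electronic energy above the reactant at its lowest located minimum at B3LYP-D3(BJ)/def2-TZVP//B3LYP-D3(BJ)/def2-SVP in the gas phase came out 21.7 kcal/mol too high.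

We can also surround the molecule with a continuum. Going from the gas phase to the SMD (solvation model based on density) continuum model of toluene at B3LYP-D3(BJ)/def2-SVP, in electronic energy, lowers the barrier, counted from the reactant at its lowest located minimum, by 1.6 kcal/mol. For the other solvent, going from the gas phase to the SMD (solvation model based on density) continuum model of acetonitrile at B3LYP-D3(BJ)/def2-SVP, in electronic energy, lowers the barrier, counted from the reactant at its lowest located minimum, by 2.8 kcal/mol.

Let us look at the geometry of the saddle point, taking the forming bond to begin with. Along the path the optimised structures have N6-C9 at 1.46 Å at the product end of the path and N6-C9 at 1.92 Å at the transition state. The forecast of 1.75 Å for N6-C9 came out 0.17 Å too short. On the breaking side we find O2-C9 at 1.41 Å at the reactant end of the path and O2-C9 at 1.63 Å at the transition state. The forecast of 1.85 Å for O2-C9 came out 0.22 Å too long.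

Next we want the electrons. Charges are IAO charges and bond orders are Wiberg bond orders in the IAO basis, at B3LYP-D3(BJ)/def2-SVP. Two atoms deserve a look, and the calculation has a charge of -0.27 e on N6 at the reactant end of the path and a charge of -0.18 e on N6 at the transition state. Across the same two points we also write down a charge of 0.55 e on C9 at the reactant end of the path and a charge of 0.51 e on C9 at the transition state.

For the reacting pair the board now gets an N6-C9 bond order of 0.41 and an O2-C9 bond order of 0.59. On the nitrogen side of the chain we have an N6-C3 bond order of 1.71 and a C3-C1 bond order of 1.17. On the oxygen side there are a C1-C4 bond order of 1.43 and a C4-O2 bond order of 1.36.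

How far along the path does that put the two bonds? N6-C9 has covered 42% of the way to its product bond order, and O2-C9 has covered 37% of the way to its product bond order. The two forming and breaking bonds have made 39% of their change in bond order on average, with a synchronicity of 0.93 at the transition state. The blind forecast that the transition state would be central does not hold: this is an early transition state.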